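Three bonds are our business in this step, and we write it on the board with its labels: `C[Si:9]Cl.Fc1cc(F)cc([SiH3:2])c1>>C[Si@H:9](Cl)[SiH2:2]c1cc(F)cc(F)c1`. Si9-Si2 forms, Si9-H2 forms, and Si2-H2 breaks. The step drawn here, read from left to right, is an insertion of a silylene into the Si-H bond of a hydrosilane. The silylene in this step bears a chlorine atom on its silicon. Partner A is `C[Si:9]Cl`, which bears Si9, and partner B is `Fc1cc(F)cc([SiH3:2])c1`, which bears H2 and Si2.

On Si9 we read a methyl group and the chlorine atom, and no hydrogen. Si2 carries the ring with its two fluorine atoms and three hydrogens, of which H2 is the one that ends up on Si9. In the product Si9 carries the methyl group, the chlorine atom, the former H2 and Si2, and Si2 keeps the ring and two hydrogens.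

Let us take the saddle point. How far apart are the two silicon atoms there? Where does H2 stand between them? The optimised structure has lengths of 2.40 Å for Si9-Si2 and 1.72 Å for Si9-H2 and 1.72 Å for Si2-H2 at the transition state. For scale, the ends of the path carry Si2-H2 at 1.49 Å at the reactant end of the path, Si9-H2 at 1.49 Å at the product end of the path and Si9-Si2 at 2.35 Å.

How far has each bond come? Here by bond order is meant the Wiberg bond order in the IAO basis, by charge the IAO charge, at B3LYP-D3(BJ)/def2-SVP. Si9-Si2 has made 68% of its change in bond order at the transition state. For the two bonds to H2, at the transition state, Si2-H2 and Si9-H2 are about equally far along. The three forming and breaking bonds have made 62% of their change in bond order on average at the transition state, and the saddle point is late.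

Which partner gives electrons, and which takes them up? In the calculation, partner B has given up 0.07 e of charge at the transition state, and partner A has taken up 0.07 e of charge at the transition state.

Now the energies, and we ask how high the climb is. A word on the convention: unless something else is named, an energy here is an electronic energy at ωB97M-V/def2-TZVP on geometries from B3LYP-D3(BJ)/def2-SVP in the gas phase and a barrier is counted from the separated molecules. Computed, the step has a barrier of 2.8 kcal/mol at ωB97M-V/def2-TZVP//B3LYP-D3(BJ)/def2-SVP in the gas phase, in electronic energy, above the separated molecules.

Only partner B has a bond to break, Si2-H2, and partner A has none. What does it cost to bend each partner into shape? The electronic distortion energy of partner A at B3LYP-D3(BJ)/def2-SVP in the gas phase, 1.6 kcal/mol, is smaller than that of partner B, 20.0 kcal/mol. The 1.6 kcal/mol of electronic energy to distort partner A, the 20.0 kcal/mol of electronic energy to distort partner B and the electronic interaction energy of -19.1 kcal/mol between them add up to the barrier of 2.5 kcal/mol in electronic energy above the separated molecules at B3LYP-D3(BJ)/def2-SVP in the gas phase.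

Where does the step end? The calculation arrives at a reaction energy of -43.7 kcal/mol at ωB97M-V/def2-TZVP//B3LYP-D3(BJ)/def2-SVP in the gas phase, in electronic energy, between the separate, relaxed molecules of the two sides.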